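`[N-:8]=[N+:1]=[O:9].COC(=O)O[CH:2]=[CH2:6]>>COC(=O)O[C@H:2]1[N:8]=[N:1][O:9][CH2:6]1`

`[N-:8]=[N+:1]=[O:9].CC(C)(C)[CH:2]=[CH2:6]>>CC(C)(C)[C@H:2]1[N:8]=[N:1][O:9][CH2:6]1`

The pair shown is made of two reactions of a single class: each time, from left to right as drawn, a 1,3-dipolar cycloaddition of nitrous oxide to an alkene.

One group is swapped between the two drawings: the methoxycarbonyloxy member has a methoxycarbonyloxy group on C2, bonded through an oxygen atom, and the tert-butyl member has a tert-butyl group there, bonded through its quaternary carbon. On the left of each arrow stand two separate molecules. One is nitrous oxide, a chain of three atoms, N8, N1 and O9, with a negative charge drawn on N8 and a positive charge on N1. The other is the alkene, with its double bond C6-C2: C6 is a methylene end, and C2 holds one hydrogen and the group. On the right of each arrow stands one molecule, a five-membered ring running C2, N8, N1, O9, C6 and back to C2. The right-hand side has two bonds that the left-hand side lacks, O9-C6 and N8-C2. C6-C2 drops to a single bond, and O9-N1 drops to a single bond. The drawn charges on N8 and N1 are gone. The changed group sits directly on C2 on both sides: on the left on an alkene carbon, on the right on the ring carbon bonded to N8 and C6.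

The reaction energies compared come from the single level B3LYP-D3(BJ)/def2-SVP, for the gas phase; neither kind of energy has structures of its own: structures and harmonic frequencies are those of B3LYP-D3(BJ)/def2-SVP; both reaction energies are defined alike: the difference between the separate, relaxed molecules of the two sides, with the left-hand side subtracted; two reaction energies within 1.0 kcal/mol of each other are too close to call; otherwise the more negative one is named as the lower; in the zero-point-corrected energy each molecule's electronic energy is raised by the zero-point energy of its harmonic vibrations.

The methoxycarbonyloxy member's reaction energy in electronic energy amounts to -5.4 kcal/mol, the tert-butyl member's to -9.3 kcal/mol, so that the tert-butyl member lies 3.9 kcal/mol lower.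

The methoxycarbonyloxy member has a reaction energy of -2.1 kcal/mol in the zero-point-corrected energy, the tert-butyl member one of -6.0 kcal/mol, so that the tert-butyl member lies 3.9 kcal/mol lower.

The tert-butyl member's reaction energy less the methoxycarbonyloxy member's equals the energy of an exchange on paper, in which the tert-butyl member's reaction runs forwards and the methoxycarbonyloxy member's backwards.

The shifts from electronic energy to the zero-point-corrected energy are +3.3 kcal/mol (the methoxycarbonyloxy member) and +3.3 kcal/mol (the tert-butyl member); the difference is -3.9 kcal/mol both times: unchanged to the tenth.

For this class the count runs over 242 pairs, which draw on 211 reactions: a pair's difference changes by a median of 0.2 kcal/mol, against 3.2 kcal/mol for a reaction energy alone, both as sizes; in eight pairs out of ten the change is 0.3 kcal/mol or less; ranking is possible in electronic energy for 177 pairs: in the zero-point-corrected energy the ranking comes out the same in 172, opposite in none, too close to call in 5; this pair is one of the pairs counted for the class.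

Looking ahead to the next pair of this class, carry the difference in electronic energy over unchanged; eight times out of ten the difference in the zero-point-corrected energy lies within 0.3 kcal/mol of that; in 172 of the 177 ranked pairs the lower member stays the same; for a single reaction energy the median shift is 3.2 kcal/mol: at least twice a difference's 0.2 kcal/mol; what is measured is the change of the kind of energy, not the error of the harmonic treatment.

In this pair the difference is the same to the tenth at both settings, within the rule's 0.3 kcal/mol; the ranking is the same both times: the tert-butyl member lies lower in electronic energy and in the zero-point-corrected energy.

How often such an estimate holds was counted on some computed cases of the class; for further cases it may hold less often.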